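`CC(C)(C)[N:8]=[N+:3]=[N-:6].C[C:4]1=[CH:9]C1>>CC(C)(C)[N:8]1[N:3]=[N:6][C@@H:9]2C[C@:4]12C`

`CC[N:8]=[N+:3]=[N-:6].C[C:4]1=[CH:9]C1>>CC[N:8]1[N:3]=[N:6][C@@H:9]2C[C@:4]12C`

One class holds both reactions shown: taken from left to right as drawn, either one is a 1,3-dipolar cycloaddition of an azide to an alkene.

In the tert-butyl member and the ethyl member alike, the left-hand side holds two separate molecules, and one of them is the same in both: a three-membered carbon ring with the double bond C4-C9, a methyl group on C4 and a hydrogen on C9. The other is an azide, a chain of the three nitrogen atoms N8, N3 and N6, with a formal positive charge on N3 and a formal negative charge on N6. The right-hand side of each reaction is one molecule. Two new bonds stand there, N8-C4 and N6-C9, and they close a five-membered ring of N8, N3, N6, C9 and C4, which shares C4-C9 with the three-membered ring. As drawn, C4-C9 drops to a single bond, N8-N3 drops to a single bond, and the formal charges are gone. The one changed group is the substituent on N8: a tert-butyl group in the tert-butyl member and an ethyl group in the ethyl member. On both sides of each reaction it sits directly on N8, an atom that takes up a new bond, and on the right-hand side it stands next to C4 across that bond.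

Structures are not part of the comparison: reactants and products are the gas-phase ones in both media; one definition serves both members: right-hand side less left-hand side, taken between the separate, relaxed molecules of the two sides; the four reaction energies are electronic energies, computed at B3LYP-D3(BJ)/def2-SVP; two reaction energies within 1.0 kcal/mol of each other are too close to call; otherwise the more negative one is named as the lower.

In the gas phase the reaction energy of the tert-butyl member is -48.1 kcal/mol and that of the ethyl member -52.4 kcal/mol: the ethyl member is lower in reaction energy by 4.3 kcal/mol.

In a conductor-like polarizable continuum model of toluene the tert-butyl member shows a reaction energy of -49.0 kcal/mol, the ethyl member one of -53.6 kcal/mol: the ethyl member is lower in reaction energy by 4.6 kcal/mol.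

The difference, the ethyl member's reaction energy less the tert-butyl member's, is itself a reaction energy: that of a formal exchange, the ethyl member's reaction run forwards and the tert-butyl member's run backwards.

Putting the conductor-like model of toluene in place of the gas phase shifts the tert-butyl member's reaction energy by -0.9 kcal/mol and the ethyl member's by -1.2 kcal/mol; that takes the difference from -4.3 kcal/mol to -4.6 kcal/mol: a change of 0.3 kcal/mol.

In this class, where 837 pairs of 758 reactions are counted, this change of medium shifts a reaction energy by 0.5 kcal/mol and the difference within a pair by 0.3 kcal/mol, median sizes; in eight pairs out of ten the difference changes by at most 0.7 kcal/mol; 574 pairs can be ranked in the gas phase, and in the conductor-like model of toluene the ranking is unchanged in 541, reversed in none and lost, as too close, in 33; this pair was itself counted for the class.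

If a pair is a new one of this class, the difference in the gas phase is kept as the estimate in the conductor-like model of toluene, with 0.7 kcal/mol either way covering eight cases out of ten; in 541 of the 574 ranked pairs the lower member stays the same; single reaction energies are shifted more, but less than twice as much: 0.5 kcal/mol against 0.3 kcal/mol in the median; the 0.7 kcal/mol reflects how the differences scatter, not how accurate the continuum model is.

Carried over unchanged, this pair's difference would be off by 0.3 kcal/mol, within the 0.7 kcal/mol allowed; and the ethyl member keeps the lower reaction energy from the gas phase to the conductor-like model of toluene.

How often such an estimate holds was counted on some computed cases of the class; for further cases it may hold less often.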